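`[CH:3]#[N+:6][CH2-:2].C/[CH:7]=[CH:8]/C1CCC1`

Question: how high is the barrier of the step below at each of three levels of theory, and how far do the values lie apart?

On the alkene, C7 carries a methyl group and C8 carries a cyclobutyl group, and each of these two carbons keeps one hydrogen. In the other partner, C3 is a terminal carbon with one hydrogen, joined by a triple bond to the positively charged N6. N6 is also bonded to C2, a methylene end with the formal negative charge. Neither C3 nor C2 bears any other group.

The step as drawn is `[CH:3]#[N+:6][CH2-:2].C/[CH:7]=[CH:8]/C1CCC1>>C[C@@H:7]1[CH2:2][N:6]=[CH:3][C@H:8]1C1CCC1`. C3-C8 forms and C2-C7 forms, C8-C7 drops to a single bond, and C3-N6 drops from a triple to a double bond. A five-membered ring closes through C7, C2, N6, C3 and C8. In this ring, C2 is a methylene unit between N6 and C7, and C3 keeps its hydrogen between N6 and C8. The methyl and cyclobutyl groups stay on their carbons, and the product as drawn carries no formal charges.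

As drawn, from left to right, this step is a 1,3-dipolar cycloaddition of a nitrile ylide to an alkene.

The saddle point and the minima on both sides were optimised at B3LYP-D3(BJ)/def2-SVP, and each other level is a single point on those geometries. What barrier does each level give for this saddle point? What reaction energy belongs to each level? How far does each barrier lie from the value at the geometry's own level?

Unless something else is named, an energy here is an electronic energy at B3LYP-D3(BJ)/def2-SVP in the gas phase and a barrier is counted from the separated molecules. The step has a barrier of 6.5 kcal/mol at B3LYP-D3(BJ)/def2-SVP in the gas phase, in electronic energy, above the separated molecules. The next single point on the same geometries yields a barrier of 6.8 kcal/mol at M06-2X/6-31G(d)//B3LYP-D3(BJ)/def2-SVP in the gas phase, in electronic energy, above the separated molecules. The remaining one yields a barrier of 5.6 kcal/mol at PBE0-D3(BJ)/def2-SVP//B3LYP-D3(BJ)/def2-SVP in the gas phase, in electronic energy, above the separated molecules.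

Now the reaction energies, in the same order of levels. The calculation arrives at a reaction energy of -68.9 kcal/mol at B3LYP-D3(BJ)/def2-SVP in the gas phase, in electronic energy, between the separate, relaxed molecules of the two sides. Next comes a reaction energy of -79.0 kcal/mol at M06-2X/6-31G(d)//B3LYP-D3(BJ)/def2-SVP in the gas phase, in electronic energy, between the separate, relaxed molecules of the two sides. The last entry is a reaction energy of -79.0 kcal/mol at PBE0-D3(BJ)/def2-SVP//B3LYP-D3(BJ)/def2-SVP in the gas phase, in electronic energy, between the separate, relaxed molecules of the two sides.

That leaves the distance of each barrier from the value at the geometry's own level. Taking the levels in the same order, from B3LYP-D3(BJ)/def2-SVP to M06-2X/6-31G(d)//B3LYP-D3(BJ)/def2-SVP the barrier, counted from the separated molecules, moves by 0.3 kcal/mol: the two values count as about the same; both barriers are in electronic energy in the gas phase. For the remaining level, from B3LYP-D3(BJ)/def2-SVP to PBE0-D3(BJ)/def2-SVP//B3LYP-D3(BJ)/def2-SVP the barrier, counted from the separated molecules, moves by 0.9 kcal/mol: the two values count as about the same; both barriers are in electronic energy in the gas phase.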